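The cyclopropyl member: `C=CC[N+:7](=[CH2:1])[O-:3].C1CC1[CH:8]=[CH2:6]>>C=CC[N:7]1[CH2:1][CH2:6][C@@H:8](C2CC2)[O:3]1`. The methylcarbamoyl member: `C=CC[N+:7](=[CH2:1])[O-:3].CNC(=O)[CH:8]=[CH2:6]>>C=CC[N:7]1[CH2:1][CH2:6][C@H:8](C(=O)NC)[O:3]1`. One class holds both reactions shown: taken from left to right as drawn, either one is a 1,3-dipolar cycloaddition of a nitrone to an alkene.

Both members start from the same nitrone, `C=CC[N+:7](=[CH2:1])[O-:3]`. In it, N7 carries a formal positive charge, an allyl group, a double bond to the methylene carbon C1 and a single bond to O3, which carries a formal negative charge. Its partner on the left-hand side is in each case a monosubstituted alkene, with a double bond between the methylene carbon C6 and the carbon C8. The right-hand side of each reaction is one neutral molecule holding a saturated five-membered ring, whose atoms run N7, C1, C6, C8, O3. Two bonds form in both members: C1-C6 and O3-C8. No bond between two atoms is lost outright: C1-N7 drops to a single bond, C6-C8 drops to a single bond, and the formal charges on N7 and O3 are gone. The one changed group stands on C8: a cyclopropyl ring, joined through one of its carbons, in the cyclopropyl member, and a methylcarbamoyl group, joined through its carbonyl carbon, in the methylcarbamoyl member. On both sides of each reaction the group is bonded directly to C8, an atom whose bonds change, and it is one atom away from C6.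

Reactants and products keep the structures optimised at B3LYP-D3(BJ)/def2-SVP, at whichever level their energy is computed; both reaction energies are defined alike: the difference between the separate, relaxed molecules of the two sides, with the left-hand side subtracted; neither the kind of energy nor the medium changes: each number is an electronic reaction energy in the gas phase; a difference of 1.0 kcal/mol or less is too close to call; above that, the lower reaction energy is the more negative or less positive one. The cyclopropyl member's reaction energy at M06-2X/def2-TZVP amounts to -34.3 kcal/mol, the methylcarbamoyl member's to -38.3 kcal/mol: the methylcarbamoyl member is lower in reaction energy by 4.0 kcal/mol. At ωB97M-V/def2-TZVP the reaction energy of the cyclopropyl member is -35.7 kcal/mol and that of the methylcarbamoyl member -39.0 kcal/mol; the two differ by 3.3 kcal/mol, with the methylcarbamoyl member the lower. On paper, the methylcarbamoyl member's reaction forwards and the cyclopropyl member's backwards add up to an exchange, whose energy is the methylcarbamoyl member's reaction energy less the cyclopropyl member's. Putting ωB97M-V/def2-TZVP in place of M06-2X/def2-TZVP shifts the cyclopropyl member's reaction energy by -1.4 kcal/mol and the methylcarbamoyl member's by -0.7 kcal/mol; the difference reads -4.0 kcal/mol at M06-2X/def2-TZVP and -3.3 kcal/mol at ωB97M-V/def2-TZVP and so changes by 0.7 kcal/mol. Within the class (534 counted pairs from 643 reactions), a pair's difference changes by a median of 0.3 kcal/mol, against 1.7 kcal/mol for a reaction energy alone, both as sizes; in eight pairs out of ten the change is 0.6 kcal/mol or less; of 381 pairs with a lower member at M06-2X/def2-TZVP, that member is still the lower at ωB97M-V/def2-TZVP in 357, the other one in none, and the call is too close in 24; the pairs counted for the class include this pair. Looking ahead to the next pair of this class, take the difference at ωB97M-V/def2-TZVP to be its value at M06-2X/def2-TZVP: within 0.6 kcal/mol of that value eight times out of ten; of the 381 ranked pairs the ranking survives in 357; single reaction energies are shifted at least twice as much, 1.7 kcal/mol against 0.3 kcal/mol in the median; the accuracy of either level is not what these counts test. The rule, applied to this pair, misses by 0.7 kcal/mol, outside the 0.6 kcal/mol allowed; and the methylcarbamoyl member keeps the lower reaction energy from M06-2X/def2-TZVP to ωB97M-V/def2-TZVP.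

How often such an estimate holds was counted on some computed cases of the class; for further cases it may hold less often.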